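`C[c:3]1c(=O)o[cH:8][cH:4][cH:6]1.OC[C:9]#[CH:7]>>C[C@:3]12C(=O)O[C@H:8]([CH:4]=[CH:6]1)[CH:7]=[C:9]2CO`

`C[c:3]1c(=O)o[cH:8][cH:4][cH:6]1.FC(F)(F)[C:9]#[CH:7]>>C[C@@:3]12C(=O)O[C@@H:8]([CH:4]=[CH:6]1)[CH:7]=[C:9]2C(F)(F)F`

As drawn, from left to right, either reaction is a Diels-Alder reaction of a 2-pyrone with an alkyne.

Same in the hydroxymethyl member and the trifluoromethyl member: the partner on the left is the pyrone, and it reacts at the same atoms. The pyrone is a six-membered ring of five carbons and one oxygen, with a carbonyl carbon beside the ring oxygen. A methyl group sits on C3, the ring carbon on the other side of that carbonyl. The diene runs C3, C6, C4, C8, and C8 is the ring carbon bonded to the ring oxygen. The other partner in each case is a terminal alkyne, C9 triple-bonded to C7, with a hydrogen on C7. Two bonds form: C3-C9 and C8-C7. None breaks as drawn. C3-C6 and C4-C8 drop to single bonds, C6-C4 rises to a double bond, and C9-C7 ends as a double bond. What differs is one group on C9: hydroxymethyl in one member, trifluoromethyl in the other. The changed group stands directly on a reacting atom: C9 is one end of the new C3-C9 bond. Each product is a bicyclic lactone with C3 and C8 as bridgeheads, linked by three two-atom bridges: the carbonyl carbon with the ring oxygen, C6 with C4, and C9 with C7. The changed group stays on C9, next to bridgehead C3.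

The numbers compared are electronic energies in the gas phase; either member's barrier starts from the separated molecules; a gap is called only where it is larger than 1.0 kcal/mol; no structure is optimised anew for either level: the geometries are those of B3LYP-D3(BJ)/def2-SVP.

For the hydroxymethyl member the barrier at M06-2X/def2-TZVP is 22.6 kcal/mol, for the trifluoromethyl member it is 21.3 kcal/mol: the trifluoromethyl member has the lower barrier, by 1.3 kcal/mol.

At ωB97M-V/def2-TZVP the barrier is 22.4 kcal/mol for the hydroxymethyl member and 20.9 kcal/mol for the trifluoromethyl member; between the two lies a gap of 1.5 kcal/mol, the trifluoromethyl member being the lower.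

With the change of level the hydroxymethyl member's barrier moves by -0.2 kcal/mol and the trifluoromethyl member's by -0.4 kcal/mol; taken as the trifluoromethyl member's barrier less the hydroxymethyl member's, the gap is -1.3 kcal/mol at M06-2X/def2-TZVP and -1.5 kcal/mol at ωB97M-V/def2-TZVP, a move of 0.2 kcal/mol.

Among 533 counted pairs that 315 reactions of the class form, a single barrier moves by a median of 0.5 kcal/mol, the gap of a pair by a median of 0.3 kcal/mol, signs left aside; eight of ten gaps stay within 0.6 kcal/mol; of the 319 pairs whose gap is called at M06-2X/def2-TZVP, the order at ωB97M-V/def2-TZVP is the same in 273, the reverse in none and too close to call in 46; the count takes in this pair too.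

As for a further pair of this class, the gap at ωB97M-V/def2-TZVP is usually found within 0.6 kcal/mol of the gap at M06-2X/def2-TZVP; a single barrier moves further, though by less than twice as much: 0.5 kcal/mol in the median against 0.3 kcal/mol; none of these numbers says how accurate either level is.

This pair's gap moves by 0.2 kcal/mol, within the allowance of 0.6 kcal/mol; the order of the two holds, with the trifluoromethyl member the lower at M06-2X/def2-TZVP as at ωB97M-V/def2-TZVP.

How often such an estimate holds was counted on some computed cases of the class; for further cases it may hold less often.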